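In `COC(=O)[C:8](C)=[N+:7]=[N-:1].c1coc([C:6]#[N:2])n1>>COC(=O)[C@:8]1(C)[N:7]=[N:1][N:2]=[C:6]1c1ncco1`, the diazo carbon C8 carries a methyl group and a methyl ester group, and the nitrile carbon C6 is attached to an oxazole ring through the ring carbon that stands between the ring oxygen and the ring nitrogen. The step drawn here, read from left to right, is a 1,3-dipolar cycloaddition of a diazo compound to a nitrile. The left partner, `COC(=O)[C:8](C)=[N+:7]=[N-:1]`, is a diazo ester: C8 is doubly bonded to N7, N7 bears a formal positive charge, and the terminal atom N1 bears a formal negative charge. The right partner, `[N:2]#[C:6]c1ncco1`, is an oxazole with a cyano group, in which C6 is triply bonded to the terminal atom N2. None of the five atoms C8, N7, N1, N2 and C6 bears a hydrogen. The product, `COC(=O)[C@:8]1(C)[N:7]=[N:1][N:2]=[C:6]1c1ncco1`, is a single neutral molecule with no formal charges. Two bonds are new on this side: C8-C6 forms between the two carbons, and N1-N2 forms between the two terminal nitrogens. No bond is gone. C8-N7 drops to a single bond, and C6-N2, triple on the left, is drawn double in the product. The new ring has five members, C8, N7, N1, N2 and C6, with its three nitrogens in an unbroken row. In the product, C8 carries four different groups, the methyl group, the ester group, N7 and C6, and it is drawn as a stereocentre of one defined configuration. Both levels are run on one set of geometries, from B3LYP-D3(BJ)/def2-SVP; the comparison is of electronic energies in the gas phase; by reaction energy is meant the difference between the separate, relaxed molecules of the two sides. From B3LYP/def2-SVP to B3LYP-D3(BJ)/def2-SVP this step's reaction energy goes from -3.2 kcal/mol to -11.0 kcal/mol: the reaction energy shifts by -7.8 kcal/mol. Among the 63 steps counted for this class, shifts run from -8.5 kcal/mol to -5.0 kcal/mol in eight cases of ten, with a median of -6.5 kcal/mol; this step is among those counted and lies inside that span. For a further step of this class, take 6.5 kcal/mol off the value at B3LYP/def2-SVP, and the result estimates its reaction energy at B3LYP-D3(BJ)/def2-SVP, usually to within 2.0 kcal/mol, as far as that span reaches from the median; the margin tells how well the one level can stand in for the other in this class, not how accurate either is. On this step: -3.2 kcal/mol less 6.5 kcal/mol gives -9.7 kcal/mol, against -11.0 kcal/mol at B3LYP-D3(BJ)/def2-SVP; the difference, 1.3 kcal/mol, is inside the margin.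

How often such an estimate holds was counted on some computed cases of the class; for further cases it may hold less often.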